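In `Clc1cccc([C:5]([CH:8]=[C:10]=[O:1])=[O:6])c1.C[C:4](C(F)(F)F)=[O:3]>>C[C@:4]1(C(F)(F)F)[O:6][C:5](c2cccc(Cl)c2)=[CH:8][C:10](=[O:1])[O:3]1` the bonds to be made are O6-C4 and C10-O3. The step drawn here, read from left to right, is a [4+2] cycloaddition of an alpha-oxoketene with a carbonyl compound to a 1,3-dioxin-4-one. No bond breaks outright and no atom is lost, and both molecules end up in one product. The ketene `[O:1]=[C:10]=[CH:8][C:5](=[O:6])c1cccc(Cl)c1` carries a chain of four atoms, O6, C5, C8 and C10. C5 is a ketone carbon: it holds O6 by a double bond, a phenyl ring with a chlorine in the meta position, and C8. C8 bears one hydrogen and is doubly bound to C10, and C10 is doubly bound to O1 as well, a cumulated arrangement of C8, C10 and O1. The partner `C[C:4](=[O:3])C(F)(F)F` is trifluoroacetone, a ketone whose carbon C4 bears a methyl group and a trifluoromethyl group and holds O3 by a double bond. The two ends of the chain, O6 and C10, are the atoms that take up the partner: O6 bonds to C4, and C10 bonds to O3. Within the chain, O6-C5 drops to a single bond, C5-C8 rises to a double bond and C8-C10 drops to a single bond. In the partner, C4-O3 drops to a single bond. The product `C[C@@:4]1(C(F)(F)F)[O:3][C:10](=[O:1])[CH:8]=[C:5](c2cccc(Cl)c2)[O:6]1` holds a new six-membered ring of C4, O6, C5, C8, C10 and O3. C4 now bears two ring oxygens, the methyl group and the trifluoromethyl group, and is a stereocentre, drawn with one configuration. C10 keeps O1 as a carbonyl oxygen, and the aryl ring stays on C5. Gas phase, electronic energies, barriers from the complex of the two partners; the geometries come from B3LYP-D3(BJ)/def2-SVP. Counted from the separated molecules this step's barrier at B3LYP-D3(BJ)/def2-SVP is negative, -4.3 kcal/mol: the two first bind to a complex 9.5 kcal/mol below them, and the saddle point still lies below where they started; so the barriers here count from that complex. The depth of the complex is no sharp number here: in a double-zeta basis close partners borrow each other's basis functions, and that lowers both the complex and the transition state by a few kcal/mol against the separated molecules. +2.5 kcal/mol: by so much this step's barrier moves from B3LYP-D3(BJ)/def2-SVP, 5.2 kcal/mol, to B3LYP-D3(BJ)/def2-TZVP, 7.7 kcal/mol. The 248 steps of its class computed alike show +1.7 kcal/mol in the median for that change, eight of ten between +0.8 kcal/mol and +2.4 kcal/mol: this step lies over the upper end of that span. Add the class's median to a barrier at B3LYP-D3(BJ)/def2-SVP: in eight of ten or more of these steps the sum lay within 0.9 kcal/mol of the barrier at B3LYP-D3(BJ)/def2-TZVP; on a next step of the class allow for as much. For this step too the sum came within the allowance: 6.9 kcal/mol, 0.8 kcal/mol from its barrier at B3LYP-D3(BJ)/def2-TZVP; the allowance is the longer of the span's two sides, so a step beyond the span's nearer end can still lie within the allowance; with nothing added the two barriers lie 2.5 kcal/mol apart; this step is one of the 248 steps counted.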